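What can be read off the drawing before any number is asked for? The reactant `[H]/N=[C:6](/[C:5](C)=[N:8]/[H])[CH3:4]` has two imine carbons, C6 and C5, joined to each other. Each carries a methyl group, and each is doubly bonded to a nitrogen that bears one hydrogen. The methyl carbon on C6 is C4, and the nitrogen on C5 is N8. In the product `C[C:5]([NH:8][CH3:4])=[C:6]=N` that methyl group sits on N8. So C4-C6 breaks and C4-N8 forms. C5-N8 drops to a single bond, and C6-C5 rises to a double bond. The reacting atoms C4, C6, C5 and N8 form a ring of four atoms at the transition state.

What would one expect from this alone? The forecaster pictured the methyl carbon bridging both partners at the saddle point. It reasoned that an unactivated methyl group has no lone pair and no pi system to support such bridging, so the barrier should be very high. The forecaster judged the product to be the less stable side, so it expected a late transition state. The new bond to nitrogen should then be further along than the breaking bond to carbon, and both distances were expected to be stretched beyond their equilibrium values.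

The RGD1 data set reports no path followed from this saddle point at a DFT level; it assigned the saddle point to this reaction with a trained classifier. The saddle point and the energies are the set's: electronic energies at B3LYP-D3/TZVP in the gas phase, each side as the set optimised it. Ours, at B3LYP-D3(BJ)/def2-SVP on the set's geometries, are the bond orders (Wiberg, IAO basis) and the IAO charges.

How long are the two bonds at the saddle point? The optimised structure has 2.06 Å for C4-N8 and 2.42 Å for C4-C6 at the transition state. For the forming bond, the forecast of 2.00 Å for C4-N8 was 0.06 Å too short, which counts as a hit. The forecast of 2.15 Å for C4-C6 was 0.27 Å too short.

What do the bond orders show for the methyl carbon? They give C4-N8 with a bond order of 0.43 and C4-C6 with a bond order of 0.41. Turning to the shares of change: the forecast that C4-N8 would be further along than C4-C6 at the transition state does not hold: at the transition state, C4-C6 is further along than C4-N8; by the shares of their change, 60% for C4-C6 and 42% for C4-N8. Where does that place the saddle point between the two sides? The two forming and breaking bonds have made 51% of their change in bond order on average, and this is a central transition state.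

How high is the climb? The calculation finds a 93.9 kcal/mol barrier above the reactant. On that height, the blind forecast of 58.0 kcal/mol for the barrier was 35.9 kcal/mol too low. How do the two sides compare? The computed energies yield a reaction energy of 25.1 kcal/mol. For the way back there remains a 68.8 kcal/mol reverse barrier above the product.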